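Both paths begin with one and the same molecule, the four-membered ring ketone `CCCC1=CC(=O)[C@H]1OC`, and both pull that ring open. Drawn with its atom labels, the E-alkene reaction is `CCC[C:6]1=[CH:1][C:5](=O)[C@H:8]1OC>>CCC/[C:6]([CH:1]=[C:5]=O)=[CH:8]\OC`. Reading the reactant as any synthetic chemist reads a drawing, C5 is the carbonyl carbon and C1 carries a hydrogen. C6 holds the propyl chain, and C8 is the stereocentre with the methoxy group and a hydrogen on it.

One bond breaks: C5-C8. The ring is gone at that point, and the rest of the bonding has to rearrange along the chain. C5-C1 gains double-bond character, giving the ketene end of the product. C6-C8 rises to a double bond, and C1-C6 drops to a single bond. C8 stops being a stereocentre and becomes an alkene carbon, still holding its methoxy group.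

These bond changes are common to both paths, and the fork lies in the new alkene. The E-alkene path ends at `CCC/C(C=C=O)=C\OC`, and the Z-alkene path ends at `CCC/C(C=C=O)=C/OC`. The two products have the same atoms and the same connections, and they go by different names at that one double bond.

That leaves plain questions for anyone holding this ring. What does the breaking bond look like at each transition state? How high is each barrier from the shared reactant? Where does each product end up?

Start with the breaking bond. Here, bond orders are Wiberg bond orders in the IAO basis, at B3LYP-D3(BJ)/def2-SVP. Comparing the two saddle points, the two paths are about the same in the C5-C8 distance and the share of its change in bond order that C5-C8 has made, all at the transition state. Placed along the reaction path, the transition state is central in both paths.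

Now the heights. In what comes next, energies are given in electronic energy at ωB97M-V/def2-TZVP//B3LYP-D3(BJ)/def2-SVP in the gas phase and a barrier is counted from the reactant at its lowest located minimum, unless something else is named. Setting the E-alkene and Z-alkene paths side by side, going from the E-alkene path to the Z-alkene path raises the barrier in electronic energy above the reactant at its lowest located minimum at ωB97M-V/def2-TZVP//B3LYP-D3(BJ)/def2-SVP in the gas phase by 13.0 kcal/mol, from 25.5 kcal/mol to 38.5 kcal/mol. For the choice at the fork, the E-alkene path is favoured over the Z-alkene path, of the paths computed.

The products come next. The E-alkene path comes to a reaction energy on the E-alkene path of -0.8 kcal/mol in electronic energy between the reactant and the product, each at its lowest located minimum at ωB97M-V/def2-TZVP//B3LYP-D3(BJ)/def2-SVP in the gas phase. The Z-alkene path comes to a reaction energy on the Z-alkene path of -2.8 kcal/mol in electronic energy between the reactant and the product, each at its lowest located minimum at ωB97M-V/def2-TZVP//B3LYP-D3(BJ)/def2-SVP in the gas phase.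

One further look at the barriers uses the method that produced the optimised structures: the barrier in electronic energy above the reactant at its lowest located minimum at B3LYP-D3(BJ)/def2-SVP in the gas phase on the E-alkene path, 22.3 kcal/mol, is lower than that on the Z-alkene path, 36.4 kcal/mol.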